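`COC[C@@H:7]1[CH2:5][C:9](OC)=[N:4]1>>COC/[CH:7]=[N:4]/[C:9](OC)=[CH2:5]`

`CO[C:9]1=[N:4][C@H:7](C2OCCO2)[CH2:5]1>>CO[C:9](/[N:4]=[CH:7]/C1OCCO1)=[CH2:5]`

Taken from left to right as drawn, the one reaction is a four-electron ring opening of a 1-azetine and so is the other.

The single change between the two structures is the group on C7. The methoxymethyl member has a methoxymethyl group there, an open chain bound through its methylene carbon. The 1,3-dioxolan-2-yl member has a 1,3-dioxolan-2-yl group there, a five-membered ring with two oxygens, bound through the ring carbon between those oxygens. Left-hand side, both members: a four-membered ring of C5, C7, N4 and C9, with a double bond between N4 and C9. Right-hand side, both members: the ring is gone, and an open chain runs C7, N4, C9, C5. Now the bonds, told once for the pair. The C5-C7 bond breaks. N4-C7 rises to a double bond. C5-C9 rises to a double bond. C9-N4 drops to a single bond. Note where the varied group sits: directly on C7 on both sides, and C7 is an atom whose bonds change. On the left-hand side C7 is one end of the C5-C7 bond; on the right-hand side it is the carbon end of the N4-C7 double bond.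

The structures of reactants and products were optimised once, at B3LYP-D3(BJ)/def2-SVP, and both levels use them; either member's reaction energy is a difference between the reactant and the product, each at its lowest located minimum: right-hand side less left-hand side; which member has the lower, that is the more negative, reaction energy is said only for differences above 1.0 kcal/mol; neither the kind of energy nor the medium changes: each number is an electronic reaction energy in the gas phase.

For the reaction energy at B3LYP-D3(BJ)/def2-SVP the calculation returns 0.9 kcal/mol for the methoxymethyl member and 4.5 kcal/mol for the 1,3-dioxolan-2-yl member; the methoxymethyl member's reaction energy is the lower of the two, by 3.6 kcal/mol.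

The methoxymethyl member's reaction energy at ωB97M-V/def2-TZVP amounts to 5.7 kcal/mol, the 1,3-dioxolan-2-yl member's to 9.1 kcal/mol: the methoxymethyl member is lower in reaction energy by 3.4 kcal/mol.

On paper, the 1,3-dioxolan-2-yl member's reaction forwards and the methoxymethyl member's backwards add up to an exchange, whose energy is the 1,3-dioxolan-2-yl member's reaction energy less the methoxymethyl member's.

Putting ωB97M-V/def2-TZVP in place of B3LYP-D3(BJ)/def2-SVP shifts the methoxymethyl member's reaction energy by +4.8 kcal/mol and the 1,3-dioxolan-2-yl member's by +4.6 kcal/mol; the difference reads +3.6 kcal/mol at B3LYP-D3(BJ)/def2-SVP and +3.4 kcal/mol at ωB97M-V/def2-TZVP and so changes by 0.2 kcal/mol.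

In this class, where 399 pairs of 336 reactions are counted, signs aside, the median is 5.2 kcal/mol for a reaction energy's shift and 0.8 kcal/mol for a difference's change, and 1.6 kcal/mol bounds the change in eight pairs out of ten; a lower member is named at B3LYP-D3(BJ)/def2-SVP in 308 pairs; at ωB97M-V/def2-TZVP that member stays lower in 261, gives way in none, and the call is too close in 47; this pair is part of that count.

For one more pair from the class, the difference at ωB97M-V/def2-TZVP can be put equal to the one at B3LYP-D3(BJ)/def2-SVP, a rule that is off by 1.6 kcal/mol or less eight times out of ten; in 261 of the 308 ranked pairs the lower member stays the same; one reaction energy alone shifts by 5.2 kcal/mol in the median, at least double the 0.8 kcal/mol of a difference; agreement between the two settings is counted; the accuracy of either level is a separate matter.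

The rule, applied to this pair, misses by 0.2 kcal/mol, within the 1.6 kcal/mol allowed; and the methoxymethyl member keeps the lower reaction energy from B3LYP-D3(BJ)/def2-SVP to ωB97M-V/def2-TZVP.

How often such an estimate holds was counted on some computed cases of the class; for further cases it may hold less often.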